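The step as drawn is `c1c(OC(N2CCOCC2)=O)ccc2CCN(Cc12)C[C:5]#[CH:8].c1cc(ccc1OC)[N:9]=[N+:6]=[N-:3]>>c1cc(OC)ccc1-[n:9]1[c:5]([cH:8][n:3][n:6]1)CN1Cc2c(ccc(OC(N3CCOCC3)=O)c2)CC1`. In the substrate, C5 and C8 are joined by a triple bond. C8 carries a hydrogen, and C5 carries a methylene group bound to the ring nitrogen of a bicyclic amine. The benzene ring of that amine bears an oxygen linked through a carbonyl group to the nitrogen of a morpholine ring. In the anisyl azide, N9 stands on a benzene ring with a methoxy group opposite it, N6 is the central atom of the azide, and N3 is its terminal atom. In the product, C8 is bonded to N3 and C5 is bonded to N9, and a triazole ring closes. This is a cycloaddition of an azide to a terminal alkyne that gives the 1,5-triazole.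

The forecaster had the structures, the changing bonds, the method and what was asked, and no number. It reasoned that the alkyne was unactivated. It thought that the methoxy group would do little to help with such a partner. The forecaster expected the barrier to come mainly from the cost of bending the azide and the alkyne. It assumed weak contacts between the partners that would be partly lost at the transition state, which should add to the barrier. The forecaster expected a small further penalty from the aminomethyl group sitting beside the aryl ring. It judged that possible contacts of the amine would partly offset this penalty. The forecaster concluded with a single figure for the barrier. It expected unequal new bonds at the transition state. It reasoned that C8 and N3 were unhindered and that N3 was electrophilic, so C8-N3 should be the shorter. It argued that C5-N9 would be the longer because the aminomethyl group and the aryl ring would meet there.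

Behind energies and structures stands a neural network potential named OrbMol v2. The potential was fitted to ωB97M-V/def2-TZVPD. Energies and geometries both include a correction from a small network taught on like steps at the potential's target DFT level. The measure is gas-phase electronic energy, from the two partners' complex. The computation finds a 25.5 kcal/mol barrier. The blind guess of 23.0 kcal/mol for the barrier lay 2.5 kcal/mol too low. The step as a whole has an energy change of -61.5 kcal/mol between the path's two minima. The start is one located arrangement of the partners, in one conformer, which need not be the lowest.

Next comes the structure of the saddle point. GFN2-xTB supplied both the charges and the Wiberg bond orders. The new bonds carry a bond order of 0.30 for C8-N3 at the transition state and a bond order of 0.22 for C5-N9. The bonds of the alkyne and the azide carry a bond order of 2.57 for C8-C5, a bond order of 1.44 for N9-N6 and a bond order of 2.06 for N6-N3. The finished ring shows C8-N3 of length 1.36 Å at the path's product end and C5-N9 at 1.36 Å at the path's end. The optimised saddle point shows C8-N3 measuring 2.08 Å. The forecast of 2.03 Å for C8-N3 proved 0.05 Å too short. For the other new bond, the same structure shows a C5-N9 length of 2.20 Å at the transition state. The guess of 2.22 Å for C5-N9 lay 0.02 Å too long.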